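What a forecaster could see here was the drawn structures, the bonds that change, the level, the medium and the questions asked. It could see no energy, no length and no charge from the calculation. The reaction as drawn is `C[C:3]([O:1][CH2:7][C:8](c1ccoc1)=[CH2:4])=[S:6]>>C[C:3](=[O:1])[S:6][CH2:4][C:8](c1ccoc1)=[CH2:7]`. As drawn, from left to right, this step is a concerted [3,3] rearrangement of an O-allylic thiono compound to the S-allylic thiolo compound.

In the reactant, C3 carries a methyl group, a double bond to S6 and a single bond to O1. O1 is joined to C7, C7 is joined to C8, and C8 carries a furan ring and a double bond to C4. In the product, S6 is bonded to C4 and the furan ring still stands on C8. S6-C4 forms and O1-C7 breaks in the same step. S6-C3 drops to a single bond and C3-O1 rises to a double bond. On the other side of the array, C8-C4 drops to a single bond and C7-C8 rises to a double bond.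

The forecaster reasoned that the driving force should be large, since a carbon-oxygen double bond would replace a carbon-sulfur double bond. It reasoned that so exothermic a step should pass through an early transition state. The breaking bond would then be stretched only in part, and the forming bond would still be long. The forecaster expected a long S6-C4 contact, since sulfur would be a large, soft, polarizable partner. The forecaster thought the barrier should be lower than for the all-oxygen counterpart, since sulfur would form bonds readily from a weak thiocarbonyl group.

The calculation locates a saddle point with a single imaginary frequency of 456i cm-1. The path runs in one stage. At the transition state the six reacting atoms form a ring, and they lie roughly as in the chair form of cyclohexane.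

The oxygen side of the ring comes up for inspection now, with O1-C7 at 1.44 Å at the reactant end of the path and O1-C7 at 1.89 Å at the transition state. The forecast of 1.95 Å for O1-C7 is 0.06 Å longer than the calculated value and counts as a hit. The sulfur side has S6-C4 at 1.84 Å at the product end of the path and S6-C4 at 2.57 Å at the transition state. The forecast of 2.75 Å for S6-C4 is 0.18 Å longer than the calculated value.

How far has each bond come at the saddle point? Bond orders are Wiberg bond orders in the IAO basis and charges are IAO charges, at B3LYP-D3(BJ)/def2-SVP. The two bonds of the drawn exchange carry a bond order of 0.30 for S6-C4 at the transition state and a bond order of 0.44 for O1-C7. Around C3, the ring has a bond order of 1.41 for C3-O1 and a bond order of 1.44 for S6-C3. Around C8, it has a bond order of 1.31 for C7-C8 and a bond order of 1.51 for C8-C4. Expressed as progress, S6-C4 has made 31% of its change in bond order, and O1-C7 has made 51% of its change in bond order. The two forming and breaking bonds have made 41% of their change in bond order on average. The motion across the saddle point is shared out as well: O1-C7 makes up 80% of the stretching of the two forming and breaking bonds in the imaginary mode, and S6-C4 makes up 20% of the stretching of the two forming and breaking bonds in the imaginary mode. At the transition state, O1-C7 is further along than S6-C4. The blind forecast that the transition state would be early does not hold: the transition state is central.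

The charges on the two ends of the exchange can be read in pairs. The oxygen atom has a charge of -0.30 e on O1 at the reactant end of the path and a charge of -0.40 e on O1 at the transition state. The sulfur atom has a charge of -0.17 e on S6 at the reactant end of the path and a charge of -0.15 e on S6 at the transition state. The carbon that lets go of oxygen has a charge of -0.05 e on C7 at the reactant end of the path and a charge of -0.09 e on C7 at the transition state. The carbon that takes up sulfur has a charge of -0.28 e on C4 at the reactant end of the path and a charge of -0.21 e on C4 at the transition state.

That leaves the energies. Unless something else is named, an energy here is an electronic energy at PBE0-D3(BJ)/def2-SVP on geometries from B3LYP-D3(BJ)/def2-SVP in the gas phase, and a barrier is counted from the reactant at its lowest located minimum. Between the two sides of the step, the calculation gives a reaction energy of -13.4 kcal/mol in electronic energy between the separate, relaxed molecules of the two sides at PBE0-D3(BJ)/def2-SVP//B3LYP-D3(BJ)/def2-SVP in the gas phase. The continuum media come next. Going from the gas phase to a conductor-like polarizable continuum model of toluene at B3LYP-D3(BJ)/def2-SVP, in electronic energy, lowers the barrier, counted from the reactant at its lowest located minimum, by 1.3 kcal/mol. Going from the gas phase to a conductor-like polarizable continuum model of acetonitrile at B3LYP-D3(BJ)/def2-SVP, in electronic energy, lowers the barrier, counted from the reactant at its lowest located minimum, by 2.5 kcal/mol. Going from the gas phase to the SMD (solvation model based on density) continuum model of acetonitrile at B3LYP-D3(BJ)/def2-SVP, in electronic energy, lowers the barrier, counted from the reactant at its lowest located minimum, by 2.4 kcal/mol. The height of the barrier in the gas phase remains. With the saddle point and the minima on both sides kept as optimised at B3LYP-D3(BJ)/def2-SVP, the barrier in electronic energy above the reactant at its lowest located minimum in the gas phase comes to 31.3 kcal/mol at B3LYP-D3(BJ)/def2-SVP, 29.0 kcal/mol at B3LYP-D3(BJ)/def2-TZVP, 34.9 kcal/mol at ωB97M-V/def2-TZVP, 37.3 kcal/mol at ωB97X-D/def2-SVP and 34.0 kcal/mol at PBE0-D3(BJ)/def2-SVP. The blind forecast of 23.0 kcal/mol for the barrier in electronic energy above the reactant at its lowest located minimum at PBE0-D3(BJ)/def2-SVP//B3LYP-D3(BJ)/def2-SVP in the gas phase lies 11.0 kcal/mol under the calculated value.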